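`[N-:3]=[N+:7]=[O:2].CC(C)(C)OC(=O)[C:8](C)=[CH2:5]>>CC(C)(C)OC(=O)[C@@:8]1(C)[N:3]=[N:7][O:2][CH2:5]1`

`[N-:3]=[N+:7]=[O:2].C[C:8](CC#N)=[CH2:5]>>C[C@:8]1(CC#N)[N:3]=[N:7][O:2][CH2:5]1`

The pair shown is made of two reactions of a single class: each time, from left to right as drawn, a 1,3-dipolar cycloaddition of nitrous oxide to an alkene.

Both reactions start from nitrous oxide, with N3 as its terminal nitrogen, N7 as its central nitrogen and O2 as its oxygen, and from an alkene whose methylene end C5 is doubly bonded to C8, a carbon bearing a methyl group. The left-hand side of each reaction holds these two separate molecules, with a negative formal charge on N3 and a positive one on N7. The right-hand side of each holds one molecule with neither formal charge: a five-membered ring that runs from C8 through N3, N7, O2 and C5 back to C8. Two bonds form, O2-C5 and N3-C8. O2-N7 drops to a single bond, C5-C8 drops to a single bond, and no bond of the left-hand side is gone. The one group that is changed stands on C8, an atom whose bonds change, on both sides of the reaction. In the tert-butoxycarbonyl member it is an ester group, joined to C8 through its carbonyl carbon. In the cyanomethyl member it is a methylene carbon joined to C8, and the cyano group on that carbon stands one carbon away from C8.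

Which member has the lower, that is the more negative, reaction energy is said only for differences above 1.0 kcal/mol; reactants and products keep their gas-phase structures, and the solvent model is applied to these in a single-point calculation; right-hand side less left-hand side, taken between the separate, relaxed molecules of the two sides: that is either member's reaction energy; the four reaction energies are electronic energies, computed at B3LYP-D3(BJ)/def2-SVP.

The reaction energies in the gas phase are -4.1 kcal/mol (the tert-butoxycarbonyl member) and -6.8 kcal/mol (the cyanomethyl member), so that the cyanomethyl member lies 2.7 kcal/mol lower.

Taken in a conductor-like polarizable continuum model of toluene, the reaction energy is -5.0 kcal/mol in the tert-butoxycarbonyl member's case and -7.9 kcal/mol in the cyanomethyl member's: the cyanomethyl member is lower in reaction energy by 2.9 kcal/mol.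

Subtracting the tert-butoxycarbonyl member's reaction energy from the cyanomethyl member's gives the energy of a formal exchange: the cyanomethyl member's reaction forwards, the tert-butoxycarbonyl member's backwards.

On going from the gas phase to the conductor-like model of toluene the reaction energy of the tert-butoxycarbonyl member shifts by -0.9 kcal/mol, the one of the cyanomethyl member by -1.1 kcal/mol: the difference goes from -2.7 kcal/mol to -2.9 kcal/mol, a change of 0.2 kcal/mol.

Within the class (242 counted pairs from 211 reactions), a reaction energy shifts by 1.0 kcal/mol in the median, a difference by 0.3 kcal/mol (sizes only); eight in ten differences change by 0.6 kcal/mol at most; 177 pairs can be ranked in the gas phase, and in the conductor-like model of toluene the ranking is unchanged in 166, reversed in none and lost, as too close, in 11; this pair was itself counted for the class.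

In the case of one more pair from this class, carry the difference in the gas phase over unchanged; eight times out of ten the difference in the conductor-like model of toluene lies within 0.6 kcal/mol of that; the lower member stays the lower in 166 of 177 pairs that can be ranked; a difference changes by 0.3 kcal/mol in the median, a reaction energy on its own shifts by 1.0 kcal/mol: at least twice as much; the 0.6 kcal/mol reflects how the differences scatter, not how accurate the continuum model is.

Held against that rule, this pair's difference changes by 0.2 kcal/mol, within the rule's 0.6 kcal/mol; in the gas phase as in the conductor-like model of toluene, the lower reaction energy belongs to the cyanomethyl member.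

How often such an estimate holds was counted on some computed cases of the class; for further cases it may hold less often.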